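Two bonds have to be made in `O=[C:6]=[C:4](F)F.FC(F)(F)[C:1]#[C:5]C1CCC1>>O=[C:6]1[C:4](F)(F)[C:1](C(F)(F)F)=[C:5]1C1CCC1`, C4-C1 and C6-C5, and no drawn bond breaks outright. C4-C6 drops to a single bond, and C5-C1 drops to a double bond. C4 carries the two fluorine atoms and C6 the oxygen atom. C1 carries the trifluoromethyl group and C5 the cyclobutyl group. The product holds a new four-membered ring beside the cyclobutyl ring. As drawn, from left to right, this step is a [2+2] cycloaddition of a ketene with an alkyne to a cyclobutenone.

How high is the saddle point between these two ends of the step, and does that height have one value? Which kind of energy is meant, and from which zero is it counted? The level is ωB97M-V/def2-TZVP//B3LYP-D3(BJ)/def2-SVP in the gas phase, the energies are given in electronic energy and a barrier is counted from the separated molecules, unless something else is named. On this footing the saddle point carries a barrier of 10.4 kcal/mol above the separated molecules, in electronic energy at ωB97M-V/def2-TZVP//B3LYP-D3(BJ)/def2-SVP in the gas phase.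

What becomes of that figure as terms beyond the bare electronic energy enter? Zero-point energy is the vibrational energy that a molecule keeps even in its lowest quantum state. With this term the saddle point has a barrier of 10.6 kcal/mol above the separated molecules, in electronic energy with zero-point energy at ωB97M-V/def2-TZVP//B3LYP-D3(BJ)/def2-SVP in the gas phase. Enthalpy is the next kind of energy, and the climb comes out as a barrier of 10.4 kcal/mol above the separated molecules, in enthalpy at ωB97M-V/def2-TZVP//B3LYP-D3(BJ)/def2-SVP in the gas phase. The harmonic form of the free energy gives a barrier of 23.1 kcal/mol above the separated molecules, in free energy (harmonic, 1 atm) at ωB97M-V/def2-TZVP//B3LYP-D3(BJ)/def2-SVP in the gas phase. With the low modes treated separately, the saddle point has a barrier of 24.1 kcal/mol above the separated molecules, in free energy (low modes after Grimme, 1 atm) at ωB97M-V/def2-TZVP//B3LYP-D3(BJ)/def2-SVP in the gas phase. The standard state is the last setting to vary, and the two treatments of the modes then give a barrier of 21.2 kcal/mol above the separated molecules, in free energy (harmonic, 1 M) at ωB97M-V/def2-TZVP//B3LYP-D3(BJ)/def2-SVP in the gas phase and a barrier of 22.2 kcal/mol above the separated molecules, in free energy (low modes after Grimme, 1 M) at ωB97M-V/def2-TZVP//B3LYP-D3(BJ)/def2-SVP in the gas phase.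

The starting point is a separate question. How high is the same saddle point once the two partners have met? The calculation assigns it a barrier of 14.0 kcal/mol above the complex of the two partners, in electronic energy at ωB97M-V/def2-TZVP//B3LYP-D3(BJ)/def2-SVP in the gas phase. The free-energy count from the same complex gives a barrier of 16.0 kcal/mol above the complex of the two partners, in free energy (low modes after Grimme, 1 M) at ωB97M-V/def2-TZVP//B3LYP-D3(BJ)/def2-SVP in the gas phase. The gap between the two zeros is a quantity of its own. Counted from the complex of the two partners the barrier in electronic energy at B3LYP-D3(BJ)/def2-SVP in the gas phase is 6.1 kcal/mol higher than counted from the separated molecules. One caution: in a basis of this size each partner borrows the other's basis functions once the two are close, which lowers the complex and the transition state by a few kcal/mol against the separated molecules (basis-set superposition).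

What remains is where the step leads. The path shows a reaction energy that comes to -68.1 kcal/mol between the minima at the two ends of the path, in electronic energy at B3LYP-D3(BJ)/def2-SVP in the gas phase. The step shows a reaction energy that comes to -70.3 kcal/mol between the minima at the two ends of the path, in electronic energy at ωB97M-V/def2-TZVP//B3LYP-D3(BJ)/def2-SVP in the gas phase.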